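I start with the drawing. The step is `CO[C@@:2]12[CH:9]=[CH:7][C@@H:6]([CH2:11][CH2:8]1)[C:5]([N+](=O)[O-])=[C:1]2C(F)(F)F>>CO[c:2]1[cH:9][cH:7][cH:6][c:5]([N+](=O)[O-])[c:1]1C(F)(F)F.[CH2:11]=[CH2:8]`. C2 is a bridgehead and carries the methoxy group. Its neighbour C1 carries the trifluoromethyl group. C5 carries the nitro group and is double-bonded to C1. C6 is the other bridgehead, bonded to C5, and it carries a hydrogen. C9 and C7 hold the other double bond. C11 and C8 make up the saturated two-carbon bridge. Reading left to right, I see two bonds break: C2-C8 and C6-C11. The bridge leaves as `[CH2:11]=[CH2:8]`, and C11-C8 rises to a double bond. The six-membered ring stays behind as `COc1cccc([N+](=O)[O-])c1C(F)(F)F`, with all three groups still on it.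

The step drawn here, read from left to right, is a retro-Diels-Alder loss of an alkene from a bicyclooctadiene to an arene.

Now I fix the geometry. The saddle point and the minima on both sides were optimised at B3LYP-D3(BJ)/def2-SVP. Every other level here is a single point on those structures. Two questions are open. How high is the barrier at each level? What reaction energy does each level give?

The level is B3LYP-D3(BJ)/def2-SVP in the gas phase and the energies are given in electronic energy, unless something else is named; a barrier is counted from the reactant at its lowest located minimum. I begin with the geometry's own level, and the calculation places a 26.3 kcal/mol barrier in electronic energy above the reactant at its lowest located minimum at B3LYP-D3(BJ)/def2-SVP in the gas phase on this step. For the two sides I note a reaction energy of -1.4 kcal/mol in electronic energy between the separate, relaxed molecules of the two sides at B3LYP-D3(BJ)/def2-SVP in the gas phase.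

Next I take M06-2X/6-31G(d). This single point yields a 32.0 kcal/mol barrier in electronic energy above the reactant at its lowest located minimum at M06-2X/6-31G(d)//B3LYP-D3(BJ)/def2-SVP in the gas phase. The two sides now stand at a reaction energy of 4.8 kcal/mol in electronic energy between the separate, relaxed molecules of the two sides at M06-2X/6-31G(d)//B3LYP-D3(BJ)/def2-SVP in the gas phase. I write down the shift straight away: set against B3LYP-D3(BJ)/def2-SVP, M06-2X/6-31G(d)//B3LYP-D3(BJ)/def2-SVP raises the barrier, counted from the reactant at its lowest located minimum, by 5.7 kcal/mol, both in electronic energy in the gas phase.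

I finish with PBE0-D3(BJ)/def2-TZVP. Here I get a 30.0 kcal/mol barrier in electronic energy above the reactant at its lowest located minimum at PBE0-D3(BJ)/def2-TZVP//B3LYP-D3(BJ)/def2-SVP in the gas phase. The two sides stand at a reaction energy of 2.7 kcal/mol in electronic energy between the separate, relaxed molecules of the two sides at PBE0-D3(BJ)/def2-TZVP//B3LYP-D3(BJ)/def2-SVP in the gas phase. I write this shift down too: set against B3LYP-D3(BJ)/def2-SVP, PBE0-D3(BJ)/def2-TZVP//B3LYP-D3(BJ)/def2-SVP raises the barrier, counted from the reactant at its lowest located minimum, by 3.7 kcal/mol, both in electronic energy in the gas phase.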